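`Clc1ccc([N:9]=[N+:6]=[N-:8])cc1.c1csc([C:1]#[CH:3])c1>>Clc1ccc(-[n:9]2[n:6][n:8][c:1](-c3cccs3)[cH:3]2)cc1`

`Clc1ccc([N:9]=[N+:6]=[N-:8])cc1.C[C:1]#[CH:3]>>C[c:1]1[n:8][n:6][n:9](-c2ccc(Cl)cc2)[cH:3]1`

Each of the two reactions drawn here, read from left to right, is a 1,3-dipolar cycloaddition of an azide to an alkyne.

What stays the same in the 2-thienyl member and the methyl member: the azide, and the way the alkyne joins it. The azide is a benzene ring with chlorine on one carbon and, para to it, a chain of three nitrogens. N9 is the nitrogen on the ring, N6 the central one with the formal plus charge, N8 the terminal one with the formal minus charge. The other molecule is a terminal alkyne with the triple bond C3-C1, where C3 carries a hydrogen and C1 carries a substituent.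

Two bonds form in each reaction: N9-C3 and N8-C1. Nothing is drawn as breaking. The three nitrogens stay linked in their chain, and C3-C1 stays a bond between the two carbons, now inside a ring.

The one change is the group on C1. In the 2-thienyl member it is a thiophene ring, attached through the ring carbon next to sulfur; in the methyl member it is a methyl group. Either way it sits directly on C1, an atom that gains a bond.

Each product is a five-membered triazole ring of N9, N6, N8, C1 and C3, with the chlorophenyl group on N9, the hydrogen on C3 and the varied group on C1.

The geometries come from B3LYP-D3(BJ)/def2-SVP for both levels; the two barriers have the same kind of zero: the separated molecules; electronic energy and the gas phase apply to every barrier here; at 1.0 kcal/mol or less a gap counts as too close to call.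

At B3LYP-D3(BJ)/def2-SVP, the 2-thienyl member has a barrier of 14.0 kcal/mol and the methyl member one of 15.1 kcal/mol, a gap of 1.1 kcal/mol with the 2-thienyl member as the lower.

At ωB97M-V/def2-TZVP one finds a barrier of 19.8 kcal/mol for the 2-thienyl member and of 20.9 kcal/mol for the methyl member: the 2-thienyl member has the lower barrier, by 1.1 kcal/mol.

Going from B3LYP-D3(BJ)/def2-SVP to ωB97M-V/def2-TZVP, the barrier of the 2-thienyl member moves by +5.8 kcal/mol, that of the methyl member by +5.8 kcal/mol: taken as the methyl member's barrier less the 2-thienyl member's, the gap is +1.1 kcal/mol before the change and after, the same to the tenth.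

Over 510 counted pairs, made of 385 reactions of this class, the same change of level moves a barrier by 6.0 kcal/mol in the median and a pair's gap by 0.3 kcal/mol, sizes without sign; eight of ten gaps move by 0.7 kcal/mol or less; of the 267 pairs whose gap is called at B3LYP-D3(BJ)/def2-SVP, the order at ωB97M-V/def2-TZVP is the same in 231, the reverse in 1 and too close to call in 35; this pair is among those counted.

For a further pair of this class, what the gap is at B3LYP-D3(BJ)/def2-SVP serves as the estimate at ωB97M-V/def2-TZVP, and eight of ten stay within 0.7 kcal/mol of that; a barrier by itself moves by 6.0 kcal/mol in the median, at least twice as far as a gap (0.3 kcal/mol); what is counted is what the change of level does to a pair's gap, not the error of either level.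

For this pair the gap's move is 0.0 kcal/mol: within the 0.7 kcal/mol that covers eight cases of ten; and the order stands: the lower barrier is the 2-thienyl member's at B3LYP-D3(BJ)/def2-SVP and at ωB97M-V/def2-TZVP.

How often such an estimate holds was counted on some computed cases of the class; for further cases it may hold less often.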